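The question is what barriers the meta and para paths show when `COC1=CCC=C1` adds to `C=C(C#N)C#N`, and how their transition states compare.

In the diene `CO[C:9]1=[CH:8]C[CH:3]=[CH:2]1` a five-membered ring holds the double bonds C8-C9 and C2-C3. A methoxy group sits on C9, and C9 is bonded to the terminus C8. C2 carries a hydrogen, and C3 is the second terminus. A ring methylene links C8 and C3. In the alkene `N#C[C:6](C#N)=[CH2:5]` two cyano groups sit on C6, and C5 is a bare methylene end.

Each path forms two new bonds, and the fork lies in which two. The meta path forms C8-C6 and C3-C5, giving `CO[C:9]1=[CH:2][C@H:3]2C[C@@H:8]1[C:6](C#N)(C#N)[CH2:5]2`. The para path forms C8-C5 and C3-C6, giving `CO[C:9]1=[CH:2][C@@H:3]2C[C@H:8]1[CH2:5][C:6]2(C#N)C#N`. On both paths C9-C2 rises to a double bond, C8-C9 drops to a single bond, C2-C3 drops to a single bond, and C5-C6 drops to a single bond. The reacting atoms form a ring of six atoms at the transition state of each path.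

The forecaster reasoned that this diene and this alkene would make a strongly polarised pair. The forecaster reasoned that the methoxy group would push the largest share of frontier density onto C8. The forecaster reasoned that the two cyano groups would make C5 the most electrophilic carbon of the alkene. The forecaster expected that C8 would bond to C5 and that C3 would bond to C6. The forecaster thought that the meta pairing of C8 with C6 would be the electronically wrong one. The forecaster expected that the para path would have the clearly lower barrier and guessed a value for the gap.

The level is ωB97M-V/def2-TZVP//B3LYP-D3(BJ)/def2-SVP in the gas phase and the energies are given in electronic energy, unless something else is named; a barrier is counted from the separated molecules. As to the two barriers, the blind forecast that the para path would have the lower barrier holds: the barrier in electronic energy above the separated molecules at ωB97M-V/def2-TZVP//B3LYP-D3(BJ)/def2-SVP in the gas phase on the para path, 1.8 kcal/mol, is lower than that on the meta path, 7.4 kcal/mol. The blind forecast of 3.5 kcal/mol for the gap by which the para path would lie below the other, both barriers taken in electronic energy above the separated molecules at ωB97M-V/def2-TZVP//B3LYP-D3(BJ)/def2-SVP in the gas phase, came out 2.1 kcal/mol too small.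

Next come the two transition states, and the bonds to follow are the two that form on each path. The charges are IAO charges and the bond orders are of Wiberg's kind, in the IAO basis, at B3LYP-D3(BJ)/def2-SVP. On the meta path the optimised structure has lengths of 2.65 Å for C8-C6 and 1.98 Å for C3-C5 at the meta transition state, and at the meta transition state, C3-C5 is further along than C8-C6. The para path shows lengths of 2.05 Å for C8-C5 and 2.99 Å for C3-C6 at the para transition state, and C8-C5 is further along than C3-C6 at the para transition state. The transition state is early in both paths.

Now the verdict on the two paths. The para path is favoured over the meta path, of the paths computed. In the calculation, the barrier in electronic energy above the separated molecules at ωB97M-V/def2-TZVP//B3LYP-D3(BJ)/def2-SVP in the gas phase of the para path lies 5.6 kcal/mol below that of the meta path.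

What do the two transition states show on the reacting carbons? At the terminus beside the methoxy-bearing carbon, the charge on C8 at the meta transition state, -0.16 e, and that at the para transition state, -0.16 e, are about the same. At the second terminus, the charge on C3 at the meta transition state, -0.10 e, is more negative than that at the para transition state, -0.07 e. Then the alkene carbons. The meta structure carries -0.13 e on C6 at the meta transition state and -0.23 e on C5. On the para path they carry -0.20 e on C5 at the para transition state and -0.18 e on C6.

Turning to the products, the reaction energy in electronic energy between the separate, relaxed molecules of the two sides at ωB97M-V/def2-TZVP//B3LYP-D3(BJ)/def2-SVP in the gas phase on the para path, -34.7 kcal/mol, is lower than that on the meta path, -33.3 kcal/mol. For the method of the geometries, the barrier in electronic energy above the separated molecules at B3LYP-D3(BJ)/def2-SVP in the gas phase on the para path, -5.2 kcal/mol, is lower than that on the meta path, 0.6 kcal/mol.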